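Question: which bonds change in the step `C[C:6](/[CH:1]=[N:9]/c1cccc([N+](=O)[O-])c1)=[N+:7]=[N-:4]>>C[c:6]1[cH:1][n:9](-c2cccc([N+](=O)[O-])c2)[n:4][n:7]1`, and what barrier does the calculation give for it?

As drawn, from left to right, this step is a ring closure of an alpha-diazoimine to a 1,2,3-triazole.

The bond that has to be made is N9-N4, and no bond has to be broken outright: every atom joined to another in the reactant stays joined to it in the product. The remaining changes are changes of bond order, on C1-C6, N9-C1, C6-N7 and N7-N4.

The reactant is an open chain. C6 carries three groups: a methyl group, the diazo unit and C1. The diazo unit runs from C6 through N7, which has the formal positive charge, to the terminal N4, which has the formal negative charge. C1 bears one hydrogen and stands in a double bond to the imine nitrogen N9, and C1-C6 is a single bond. N9 bears a phenyl ring with a nitro group meta to it, and this aryl group takes part in none of the changes as drawn. The stereo mark in the drawing places C6 and the aryl group on opposite sides of N9-C1.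

The new N9-N4 bond closes a five-membered ring of N9, C1, C6, N7 and N4, and the formal charges of the diazo unit are gone. In a Kekulé drawing of this triazole, N9-C1 and C6-N7 drop to single bonds and C1-C6 rises to a double bond, while N7-N4 is drawn double on both sides, so the drawing shows no change there. N9 now bears the aryl group and two ring bonds, C1 keeps its hydrogen, and C6 keeps its methyl group.

On geometries from B3LYP-D3(BJ)/def2-SVP throughout: electronic energies in the gas phase, with barriers from the minimum at the reactant end of the path. Between M06-2X/def2-TZVP and ωB97M-V/def2-TZVP this step's barrier moves by -2.3 kcal/mol: from 11.6 kcal/mol to 9.3 kcal/mol. Its class, 31 steps computed alike, has a median of -2.2 kcal/mol for that change, with eight of ten from -2.3 kcal/mol to -2.2 kcal/mol: this step lies at the lower edge of that span. What to allow for on a next step of this class computed alike: 0.1 kcal/mol around the barrier at M06-2X/def2-TZVP with the class's median added, as in eight of ten or more of these steps. This step's own sum, 9.4 kcal/mol, misses its barrier at ωB97M-V/def2-TZVP by 0.1 kcal/mol: within the allowance; taken as it is, the barrier at M06-2X/def2-TZVP misses that at ωB97M-V/def2-TZVP by 2.3 kcal/mol; this step is itself among the 31 steps counted.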